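`c1ccc(C[C:4](=[CH2:9])[CH2:8][N:3]=[N+:7]=[N-:1])cc1`

The reacting part of this molecule is a chain of three carbons, C8, C4 and C9, with an azide group on one end. C8 is a methylene that carries the azide through N3, and the azide runs on through the central N7, with its formal positive charge, to the terminal N1, with its formal negative charge. C4 is the middle carbon: it is joined by a double bond to the methylene C9 and also carries a benzyl group, whose phenyl ring stands outside the labelled atoms. N1 and C9 are the two open ends of the chain, and counting from N1 through N7, N3, C8 and C4 to C9 gives six atoms.

The step as drawn is `c1ccc(C[C:4](=[CH2:9])[CH2:8][N:3]=[N+:7]=[N-:1])cc1>>c1ccc(C[C:4]([CH2:9][N:1]=[N+:7]=[N-:3])=[CH2:8])cc1`. Across the arrow, N1-C9 forms and N3-C8 breaks, while C8-C4 rises to a double bond and C4-C9 drops to a single bond. The azide now sits on C9 through N1, N3 has become its terminal atom, and C8 is the alkene end. As drawn, from left to right, this step is a [3,3]-sigmatropic shift of an allylic azide (Winstein rearrangement). The molecules on the two sides of this step are the same, though atoms have changed places: the step is degenerate.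

The drawings leave two matters open. How high is the saddle point between these structures? And how far apart do the numbers lie when the same structures are handed to other levels? The saddle point and the minima on both sides were optimised at B3LYP-D3(BJ)/def2-SVP, and every other level in this discussion is a single point on those structures. The setting, unless another is named: electronic energy, B3LYP-D3(BJ)/def2-SVP, the gas phase, with a barrier measured from the reactant at its lowest located minimum. The reactant faces a 26.2 kcal/mol barrier at B3LYP-D3(BJ)/def2-SVP in the gas phase, in electronic energy, above the reactant at its lowest located minimum.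

The first single point yields a 29.2 kcal/mol barrier at B3LYP/def2-SVP//B3LYP-D3(BJ)/def2-SVP in the gas phase, in electronic energy, above the reactant at its lowest located minimum. A change of basis set in the second brings a 23.1 kcal/mol barrier at B3LYP-D3(BJ)/6-31G(d)//B3LYP-D3(BJ)/def2-SVP in the gas phase, in electronic energy, above the reactant at its lowest located minimum. The third single point comes to a 24.4 kcal/mol barrier at B3LYP-D3(BJ)/def2-TZVP//B3LYP-D3(BJ)/def2-SVP in the gas phase, in electronic energy, above the reactant at its lowest located minimum. The fourth carries a 27.2 kcal/mol barrier at PBE0-D3(BJ)/def2-TZVP//B3LYP-D3(BJ)/def2-SVP in the gas phase, in electronic energy, above the reactant at its lowest located minimum. The fifth returns a 32.4 kcal/mol barrier at ωB97X-D/def2-SVP//B3LYP-D3(BJ)/def2-SVP in the gas phase, in electronic energy, above the reactant at its lowest located minimum.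

Now the reaction energies, taken through the same levels in the same sequence. The geometry's own level yields a reaction energy of 0.0 kcal/mol at B3LYP-D3(BJ)/def2-SVP in the gas phase, in electronic energy, between the reactant and the product, each at its lowest located minimum, and the first single point yields a reaction energy of 0.0 kcal/mol at B3LYP/def2-SVP//B3LYP-D3(BJ)/def2-SVP in the gas phase, in electronic energy, between the reactant and the product, each at its lowest located minimum. The second brings a reaction energy of 0.0 kcal/mol at B3LYP-D3(BJ)/6-31G(d)//B3LYP-D3(BJ)/def2-SVP in the gas phase, in electronic energy, between the reactant and the product, each at its lowest located minimum, and the third brings a reaction energy of 0.0 kcal/mol at B3LYP-D3(BJ)/def2-TZVP//B3LYP-D3(BJ)/def2-SVP in the gas phase, in electronic energy, between the reactant and the product, each at its lowest located minimum. The fourth returns a reaction energy of 0.0 kcal/mol at PBE0-D3(BJ)/def2-TZVP//B3LYP-D3(BJ)/def2-SVP in the gas phase, in electronic energy, between the reactant and the product, each at its lowest located minimum, and the fifth returns a reaction energy of 0.0 kcal/mol at ωB97X-D/def2-SVP//B3LYP-D3(BJ)/def2-SVP in the gas phase, in electronic energy, between the reactant and the product, each at its lowest located minimum.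

How far does each single point lie from the geometry's own level? For the first, going from B3LYP-D3(BJ)/def2-SVP to B3LYP/def2-SVP//B3LYP-D3(BJ)/def2-SVP, in electronic energy in the gas phase, raises the barrier, counted from the reactant at its lowest located minimum, by 3.0 kcal/mol. For the second, going from B3LYP-D3(BJ)/def2-SVP to B3LYP-D3(BJ)/6-31G(d)//B3LYP-D3(BJ)/def2-SVP, in electronic energy in the gas phase, lowers the barrier, counted from the reactant at its lowest located minimum, by 3.1 kcal/mol. For the third, going from B3LYP-D3(BJ)/def2-SVP to B3LYP-D3(BJ)/def2-TZVP//B3LYP-D3(BJ)/def2-SVP, in electronic energy in the gas phase, lowers the barrier, counted from the reactant at its lowest located minimum, by 1.8 kcal/mol. For the fourth, going from B3LYP-D3(BJ)/def2-SVP to PBE0-D3(BJ)/def2-TZVP//B3LYP-D3(BJ)/def2-SVP, in electronic energy in the gas phase, moves the barrier, counted from the reactant at its lowest located minimum, by 1.0 kcal/mol: the two values count as about the same. For the fifth, going from B3LYP-D3(BJ)/def2-SVP to ωB97X-D/def2-SVP//B3LYP-D3(BJ)/def2-SVP, in electronic energy in the gas phase, raises the barrier, counted from the reactant at its lowest located minimum, by 6.2 kcal/mol.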